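Let us start with what stands on the board: `Cl/[CH:4]=[CH:2]/[CH:8]=[CH2:7].Fc1cccc(C[CH:5]=[O:9])c1>>Fc1cccc(C[C@@H:5]2[C@@H:4](Cl)[CH:2]=[CH:8][CH2:7][O:9]2)c1`. Chlorine sits on C4, at one end of the diene, and C7 at the other end is a methylene end. On the other partner, C5 is the aldehyde carbon, bonded to O9, and it carries one hydrogen and a methylene group that links it to a benzene ring bearing fluorine.

The step drawn here, read from left to right, is a hetero-Diels-Alder reaction of a diene with a heterodienophile.

Reading across the arrow, C4-C5 forms and C7-O9 forms. These two new bonds close a six-membered ring that contains O9, with the chlorine on C4 and the fluorinated benzyl arm on C5, two neighbouring ring atoms. C5-O9 drops to a single bond, and so do C4-C2 and C8-C7, while C2-C8 rises to a double bond.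

We have the saddle point and the minima on both sides as optimised at B3LYP-D3(BJ)/def2-SVP, and every other level is a single point on those geometries. At the saddle point the reacting atoms form a ring of six atoms, and the transition state is exo. How high is the barrier at each level? How far does the number differ from one level to the next?

Unless something else is named, an energy here is an electronic energy at B3LYP-D3(BJ)/def2-SVP in the gas phase and a barrier is counted from the separated molecules. For the level of the geometries, the calculation has a barrier that comes to 16.9 kcal/mol above the separated molecules, in electronic energy at B3LYP-D3(BJ)/def2-SVP in the gas phase. The first single point gives a barrier that comes to 19.7 kcal/mol above the separated molecules, in electronic energy at M06-2X/6-31G(d)//B3LYP-D3(BJ)/def2-SVP in the gas phase. Keeping that method and changing the basis set, we read a barrier that comes to 21.9 kcal/mol above the separated molecules, in electronic energy at M06-2X/6-311+G(d,p)//B3LYP-D3(BJ)/def2-SVP in the gas phase. A different method with a different basis set gives a barrier that comes to 23.9 kcal/mol above the separated molecules, in electronic energy at ωB97M-V/def2-TZVP//B3LYP-D3(BJ)/def2-SVP in the gas phase.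

Now the reaction energies, in the same order of levels. We start with a reaction energy of -30.3 kcal/mol between the separate, relaxed molecules of the two sides, in electronic energy at B3LYP-D3(BJ)/def2-SVP in the gas phase. Next on the board goes a reaction energy of -36.1 kcal/mol between the separate, relaxed molecules of the two sides, in electronic energy at M06-2X/6-31G(d)//B3LYP-D3(BJ)/def2-SVP in the gas phase. Beside it we write a reaction energy of -32.3 kcal/mol between the separate, relaxed molecules of the two sides, in electronic energy at M06-2X/6-311+G(d,p)//B3LYP-D3(BJ)/def2-SVP in the gas phase. The column closes with a reaction energy of -30.3 kcal/mol between the separate, relaxed molecules of the two sides, in electronic energy at ωB97M-V/def2-TZVP//B3LYP-D3(BJ)/def2-SVP in the gas phase.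

What separates each barrier from the one at the level of the geometries? Taking the first single point, going from B3LYP-D3(BJ)/def2-SVP to M06-2X/6-31G(d)//B3LYP-D3(BJ)/def2-SVP, in electronic energy in the gas phase, raises the barrier, counted from the separated molecules, by 2.8 kcal/mol. With the other basis set, going from B3LYP-D3(BJ)/def2-SVP to M06-2X/6-311+G(d,p)//B3LYP-D3(BJ)/def2-SVP, in electronic energy in the gas phase, raises the barrier, counted from the separated molecules, by 5.0 kcal/mol. Finally, going from B3LYP-D3(BJ)/def2-SVP to ωB97M-V/def2-TZVP//B3LYP-D3(BJ)/def2-SVP, in electronic energy in the gas phase, raises the barrier, counted from the separated molecules, by 7.0 kcal/mol.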